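In `Cc1cn(C=C=CC[OH:1])c(=O)[nH]c1=O.CC(C)[C:8](=O)[n+:5]1ccc(N2CCCC2)cc1.C[C:7](=O)[O-:6]>>Cc1cn(C=C=CC[O:1][C:8](=O)C(C)C)c(=O)[nH]c1=O.C[C:7](=O)[OH:6].c1c[n:5]ccc1N1CCCC1`, the bonds O1-C8 and H1-O6 have to form, and the bonds C8-N5 and O1-H1 have to break. As drawn, the step is an acyl transfer from an acyl pyridinium ion to an alcohol, with a carboxylate taking the proton.

The drawn structures show what stands at these atoms. C8 is the carbonyl carbon of the isobutyryl pyrrolidinopyridinium, and it is bonded to N5, the ring nitrogen that carries the formal positive charge. The pyrrolidine ring stands on the ring carbon opposite N5. O1 is the hydroxyl oxygen of the substrate; it carries H1 and sits on a methylene carbon. O6 is the oxygen of the acetate that carries the formal negative charge, and it is bonded to C7.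

What separates the atoms of each changing bond at the saddle point? Does H1 stand nearer to O1 or to O6? Is C8 nearer to N5 or to O1? The computed structure shows lengths of 2.03 Å for O1-C8 and 1.25 Å for H1-O6 and 1.52 Å for C8-N5 and 1.17 Å for O1-H1 at the transition state. Beside these lengths stand C8-N5 at 1.48 Å at the start of the path and O1-H1 at 1.00 Å at the path's start. The new bonds come to O1-C8 at 1.37 Å at the path's end and H1-O6 at 0.98 Å at the product end.

Distances alone leave open how much of each bond is present. In what follows, the bond orders are Wiberg values, taken from GFN2-xTB. Which bonds have changed most at the transition state? The calculation assigns an O1-C8 bond order of 0.28 at the saddle and a C8-N5 bond order of 0.84. Around H1, the same analysis has an O1-H1 bond order of 0.45 and an H1-O6 bond order of 0.38. At the acetate, the oxygen that receives H1 shows a C7-O6 bond order of 1.34.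

How high does the barrier lie, and where does the step come to rest in energy? The origin of energies and coordinates is OrbMol v2 (a neural network potential). The potential was trained to match ωB97M-V with def2-TZVPD. A small network taught on like steps at the potential's target DFT level adjusted the electronic energies and left the geometries unchanged. As for energies, counting starts at the minimum at the start of the path, in gas-phase electronic energy; at the start of the path the molecules lie together as one complex. The calculation gives a 3.3 kcal/mol barrier. Over the whole step, the computed result is an energy of reaction of -16.5 kcal/mol from one end of the path to the other, where the products remain together as one complex. Just one starting conformer and arrangement of the partners was followed. Zero-point energy is left out of the electronic energies, and a hydrogen moves in this step. The path ends with the pyridine off the carbon, and a shallow adduct in between cannot be ruled out at the reference level.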